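Look at the groups around the reacting atoms in `CCC(=O)[C:6]#[N+:4][S-:7].Clc1cccc([C:5]#[N:9])c1>>CCC(=O)[c:6]1[n:4][s:7][c:5](-c2cccc(Cl)c2)[n:9]1`. On the left-hand molecule, C6 carries a carbonyl group with an ethyl chain behind it, and C6 is triple-bonded to N4, which bears a formal plus charge. N4 in turn holds S7, which bears a formal minus charge. On the partner, C5 sits on a benzene ring that also carries a chlorine, and C5 is triple-bonded to N9. Which bonds have to form? You can read them straight off the drawing: C6-N9 and S7-C5, so a ring closes. The product is drawn with a five-membered ring.

As drawn, from left to right, this step is a 1,3-dipolar cycloaddition of a nitrile sulfide to a cyano group.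

The saddle point and the minima on both sides were optimised at B3LYP-D3(BJ)/def2-SVP, and each of the other levels you will meet is a single point on those structures. So what is open? How high is the barrier at each level, how far does the number differ from one level to the next, and what becomes of the reaction energy? Unless the sentence names something else, read every energy as electronic energy at B3LYP-D3(BJ)/def2-SVP in the gas phase and every barrier as measured from the separated molecules.

Begin with the basis set alone. What does swapping it do to the barrier? For this saddle point, set against B3LYP-D3(BJ)/def2-SVP, B3LYP-D3(BJ)/6-31G(d)//B3LYP-D3(BJ)/def2-SVP moves the barrier, counted from the separated molecules, by 0.4 kcal/mol: the two values count as about the same; both barriers are in electronic energy in the gas phase.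

Now go back to the original basis set and swap the functional instead. What happens then? As computed, set against B3LYP-D3(BJ)/def2-SVP, PBE0-D3(BJ)/def2-SVP//B3LYP-D3(BJ)/def2-SVP moves the barrier, counted from the separated molecules, by 0.7 kcal/mol: the two values count as about the same; both barriers are in electronic energy in the gas phase.

Keep that functional and swap the basis set. In the calculation, set against B3LYP-D3(BJ)/def2-SVP, PBE0-D3(BJ)/def2-TZVP//B3LYP-D3(BJ)/def2-SVP raises the barrier, counted from the separated molecules, by 1.8 kcal/mol; both barriers are in electronic energy in the gas phase.

One level remains, and it differs in functional and basis set alike. What does it do? On the computed energies, set against B3LYP-D3(BJ)/def2-SVP, ωB97X-D/6-311+G(d,p)//B3LYP-D3(BJ)/def2-SVP raises the barrier, counted from the separated molecules, by 5.7 kcal/mol; both barriers are in electronic energy in the gas phase.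

And the barriers themselves, level by level, in that same order? In the calculation, keeping the structures of the saddle point and of the minima on both sides as B3LYP-D3(BJ)/def2-SVP gave them, the barrier in electronic energy above the separated molecules in the gas phase is 3.8 kcal/mol at B3LYP-D3(BJ)/def2-SVP, 4.2 kcal/mol at B3LYP-D3(BJ)/6-31G(d), 3.1 kcal/mol at PBE0-D3(BJ)/def2-SVP, 5.6 kcal/mol at PBE0-D3(BJ)/def2-TZVP and 9.5 kcal/mol at ωB97X-D/6-311+G(d,p).

Now turn to the two ends of the path. What energy separates the two sides at each level? The calculation puts the step at a reaction energy of -54.7 kcal/mol at B3LYP-D3(BJ)/def2-SVP in the gas phase, in electronic energy, between the separate, relaxed molecules of the two sides. Then comes a reaction energy of -53.8 kcal/mol at B3LYP-D3(BJ)/6-31G(d)//B3LYP-D3(BJ)/def2-SVP in the gas phase, in electronic energy, between the separate, relaxed molecules of the two sides. Next you meet a reaction energy of -65.3 kcal/mol at PBE0-D3(BJ)/def2-SVP//B3LYP-D3(BJ)/def2-SVP in the gas phase, in electronic energy, between the separate, relaxed molecules of the two sides. After it stands a reaction energy of -63.5 kcal/mol at PBE0-D3(BJ)/def2-TZVP//B3LYP-D3(BJ)/def2-SVP in the gas phase, in electronic energy, between the separate, relaxed molecules of the two sides. And you end on a reaction energy of -56.2 kcal/mol at ωB97X-D/6-311+G(d,p)//B3LYP-D3(BJ)/def2-SVP in the gas phase, in electronic energy, between the separate, relaxed molecules of the two sides.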